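Read as drawn, `[CH:2]#[N+:1][NH-:5]` is a three-atom unit, C2, N1 and N5, with one hydrogen on each end: C2 is triply bonded to N1, which bears the formal positive charge, and N5 carries the formal negative charge. Its partner, the alkene `COC[CH:4]=[C:9](C)C`, is unequal at its two carbons. C4 bears one hydrogen and a methoxymethyl group, and C9 bears two methyl groups and no hydrogen. The oxygen of the methoxymethyl group stands on the methylene carbon attached to C4.

Both ends of the three-atom unit must bond to the alkene, so a five-membered ring closes, and two orientations exist. In one, the path called methyl-bearing carbon at nitrogen, C2-C4 and N5-C9 form: `[CH:2]#[N+:1][NH-:5].COC[CH:4]=[C:9](C)C>>COC[C@@H:4]1[CH:2]=[N:1][NH:5][C:9]1(C)C`. In the other, the path called methyl-bearing carbon at carbon, C2-C9 and N5-C4 form: `[CH:2]#[N+:1][NH-:5].COC[CH:4]=[C:9](C)C>>COC[C@H:4]1[NH:5][N:1]=[CH:2][C:9]1(C)C`. The products differ in what stands next to N5. In `COC[C@@H:4]1[CH:2]=[N:1][NH:5][C:9]1(C)C` N5 is bonded to C9 and its two methyl groups, and in `COC[C@H:4]1[NH:5][N:1]=[CH:2][C:9]1(C)C` N5 is bonded to C4 and C9 is bonded to C2. In each product C4-C9 drops to a single bond, and a double bond joins C2 and N1.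

From these structures the forecaster reasoned that the alkyl groups would make the alkene electron-rich. It reasoned that the alkene's filled orbital should pair with the empty orbital of the three-atom unit. In the forecaster's view the large lobes of those orbitals would lie on C2 and on C4, and the best overlap would join C2 to C4 and N5 to C9. The forecaster argued that the bond from C2 should form at a shorter distance than the bond from N5. It thought that the longer contact from N5 would suit C9 and its two methyl groups, and that C2 should meet the less substituted C4. The forecaster expected that the path with the methyl-bearing carbon at nitrogen would have the lower barrier.

For the energies that enter from here on, unless something else is named, barriers are counted from the separated molecules and given in electronic energy, in the gas phase, at ωB97M-V/def2-TZVP//B3LYP-D3(BJ)/def2-SVP. On the question of the barriers, the blind forecast that the methyl-bearing carbon at nitrogen path would have the lower barrier does not hold: the barrier in electronic energy above the separated molecules at ωB97M-V/def2-TZVP//B3LYP-D3(BJ)/def2-SVP in the gas phase on the methyl-bearing carbon at nitrogen path, 9.6 kcal/mol, and that on the methyl-bearing carbon at carbon path, 9.8 kcal/mol, are about the same.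

What remains is to follow each orientation to its saddle point. On both paths the reacting atoms form a ring of five atoms there. The measure of progress along each new bond is its bond order, and the bond orders are of Wiberg's kind, in the IAO basis, at B3LYP-D3(BJ)/def2-SVP. The orientation that joins C2 to C4 shows 2.27 Å for C2-C4 and 2.47 Å for N5-C9 at the transition state of the methyl-bearing carbon at nitrogen path. In the same structure, C2-C4 has made 27% of its change in bond order, and N5-C9 has made 20% of its change in bond order.

The same two questions go to the other orientation. There C2 meets C9 and N5 meets C4. Its saddle point has 2.28 Å for C2-C9 and 2.45 Å for N5-C4 at the transition state of the methyl-bearing carbon at carbon path. For the progress of these bonds, C2-C9 has made 27% of its change in bond order, and N5-C4 has made 21% of its change in bond order.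

Placed side by side, the barrier in electronic energy above the separated molecules at ωB97M-V/def2-TZVP//B3LYP-D3(BJ)/def2-SVP in the gas phase of the methyl-bearing carbon at carbon path and that of the methyl-bearing carbon at nitrogen path lie 0.2 kcal/mol apart, which counts as about the same. The methyl-bearing carbon at nitrogen path and the methyl-bearing carbon at carbon path lie too close to name a winner. As for where each saddle point lies along its path, the transition state is early in both paths. Across the whole reaction, the reaction energy in electronic energy between the separate, relaxed molecules of the two sides at ωB97M-V/def2-TZVP//B3LYP-D3(BJ)/def2-SVP in the gas phase on the methyl-bearing carbon at carbon path, -68.8 kcal/mol, is higher than that on the methyl-bearing carbon at nitrogen path, -70.0 kcal/mol. A further comparison stands beside these: the barrier in electronic energy above the separated molecules at B3LYP-D3(BJ)/def2-SVP in the gas phase on the methyl-bearing carbon at nitrogen path, 5.5 kcal/mol, and that on the methyl-bearing carbon at carbon path, 6.2 kcal/mol, are about the same.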